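`CC(=O)[C:1](C)=[N+:5]=[N-:4].FC(F)(F)[C:2]#[CH:7]`

The question is how high the barrier of this cycloaddition stands for each of four groups on the diazo carbon C1, and which other quantity changes along with it from member to member.

The acetyl member is drawn as `CC(=O)[C:1](C)=[N+:5]=[N-:4].FC(F)(F)[C:2]#[CH:7]>>CC(=O)[C@:1]1(C)[N:5]=[N:4][C:2](C(F)(F)F)=[CH:7]1`. Its diazo carbon C1 bears a methyl group and the acetyl group, and it is bonded to N5, which is bonded to the terminal N4. On the alkyne `[CH:7]#[C:2]C(F)(F)F`, C2 bears the trifluoromethyl group and C7 bears a hydrogen atom. The alkyne and the methyl group on C1 are common to all four members. The bonds that change as drawn are common as well: C1-C7 forms, N4-C2 forms, C1-N5 drops to a single bond, and C2-C7 drops from a triple to a double bond. The reacting atoms form a ring of five atoms at the transition state. The product of the acetyl member, `CC(=O)[C@@:1]1(C)[CH:7]=[C:2](C(F)(F)F)[N:4]=[N:5]1`, keeps this ring, with both groups of C1 on one ring atom.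

What differs is the second group on C1, and it sits directly on a reacting atom. In the acetyl member and in the methoxycarbonyl member, `COC(=O)[C:1](C)=[N+:5]=[N-:4]`, a carbonyl carbon is bonded to C1. That carbonyl carries a methyl group in the first and a methoxy group in the second. In the phenyl member, `C[C:1](=[N+:5]=[N-:4])c1ccccc1`, a carbon of the benzene ring is bonded to C1. In the ethyl member, `CC[C:1](C)=[N+:5]=[N-:4]`, a methylene carbon is bonded to C1. As drawn, the members thus fall into three groups: two with a carbonyl, one with a ring and one with a saturated chain.

From these structures one would expect the group on C1 to act through the diazo part. The forecaster reasoned that the trifluoromethyl alkyne would be a strongly electron-poor partner. It argued that anything raising the filled orbital of the dipole should speed the reaction, and that anything lowering or spreading that orbital should slow it. Two alkyl groups on C1 were expected to raise the orbital, so the ethyl member should have the lowest barrier. The forecaster thought that the phenyl ring would spread the dipole's density into the ring, and it reasoned that the phenyl member would lie above the ethyl member and below the two members with a carbonyl. Both carbonyl groups were expected to pull density from C1 and to make a poorly matched pairing with the alkyne. The forecaster judged that the methoxy oxygen would feed density back into its carbonyl, so the methoxycarbonyl member should lie below the acetyl member. The acetyl member should then have the highest barrier.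

For the energies that follow, energies are given in electronic energy at ωB97M-V/def2-TZVP//B3LYP-D3(BJ)/def2-SVP in the gas phase and a barrier is counted from the separated molecules, unless something else is named. The blind forecast that the barriers would rise in the order the ethyl member, the phenyl member, the methoxycarbonyl member and the acetyl member holds as far as the calculation tells them apart: in rising order of the barrier in electronic energy above the separated molecules at ωB97M-V/def2-TZVP//B3LYP-D3(BJ)/def2-SVP in the gas phase: the ethyl member, 5.8 kcal/mol; the phenyl member, 9.5 kcal/mol; the acetyl member, 12.0 kcal/mol, and the methoxycarbonyl member, 12.6 kcal/mol, about the same. Across the series the calculation finds a range of 6.8 kcal/mol between the lowest and the highest value of the barrier in electronic energy above the separated molecules at ωB97M-V/def2-TZVP//B3LYP-D3(BJ)/def2-SVP in the gas phase in the series.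

The next quantity to ask about is the energy of the whole reaction, and in rising order of the reaction energy in electronic energy between the separate, relaxed molecules of the two sides at ωB97M-V/def2-TZVP//B3LYP-D3(BJ)/def2-SVP in the gas phase: the ethyl member, -65.2 kcal/mol; the phenyl member, -57.8 kcal/mol; the acetyl member, -53.6 kcal/mol, and the methoxycarbonyl member, -53.1 kcal/mol, about the same. Does the reaction energy go along with the barrier here?

Among the four members, in every pair that differs in both, the lower barrier in electronic energy above the separated molecules at ωB97M-V/def2-TZVP//B3LYP-D3(BJ)/def2-SVP in the gas phase goes with the lower reaction energy between the separate, relaxed molecules of the two sides.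

Next comes the transition state itself. By bond order is meant the Wiberg bond order in the IAO basis, by charge the IAO charge, at B3LYP-D3(BJ)/def2-SVP. The transition state is early in all four members. The optimised structures have C1-C7 measuring 2.21 Å at the transition state of the acetyl member and C1-C7 measuring 2.21 Å at the transition state of the methoxycarbonyl member. Beside them stand C1-C7 measuring 2.23 Å at the transition state of the phenyl member and C1-C7 measuring 2.26 Å at the transition state of the ethyl member. For the second new bond, in rising order of the length of N4-C2 at the transition state: the acetyl member, 2.28 Å, and the methoxycarbonyl member, 2.29 Å, and the phenyl member, 2.31 Å, about the same; the ethyl member, 2.41 Å.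

At the atom that bears the varied group, in rising order of the charge on C1 at the transition state: the methoxycarbonyl member, -0.01 e, and the acetyl member, 0.00 e, about the same; the ethyl member, 0.03 e, and the phenyl member, 0.04 e, about the same. Does the charge on C1 at the transition state go along with the barrier?

Among the four members, in every pair that differs in both, the lower barrier in electronic energy above the separated molecules at ωB97M-V/def2-TZVP//B3LYP-D3(BJ)/def2-SVP in the gas phase goes with the more positive charge on C1 at the transition state; in one further pair the barrier differs though that charge does not.

The terminal nitrogen N4 comes next. The calculation finds N4 with a charge of -0.09 e at the transition state of the ethyl member and N4 with a charge of -0.08 e at the transition state of the phenyl member. The remaining two groups give N4 with a charge of -0.06 e at the transition state of the acetyl member and N4 with a charge of -0.04 e at the transition state of the methoxycarbonyl member. Does the charge on N4 at the transition state go along with the barrier?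

Among the four members, in every pair that differs in both, the lower barrier in electronic energy above the separated molecules at ωB97M-V/def2-TZVP//B3LYP-D3(BJ)/def2-SVP in the gas phase goes with the more negative charge on N4 at the transition state; in two further pairs the barrier differs though that charge does not.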